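Next to the moving bond we write a methylene on the carbonyl carbon and two ring methylenes on the nitrogen of compound P, `N#C[C@@H]1CCCN1C(=O)[C@@H]1C[C@@H]([CH2:1][C:2](=[O:3])[N:4]2[CH2:5]CC(c3ccc(Cl)cc3)=C[CH2:6]2)C(=O)N1`. Here C1 links the carbonyl carbon C2 to a lactam ring, while C5 and C6 both belong to a six-membered ring on N4. That ring holds a carbon-carbon double bond, and C6 is the atom bonded to its alkene carbon, whereas C5 has a plain methylene as its ring neighbour. The two flanks of the nitrogen therefore read differently on the board, though each begins with a methylene.

Now compound Q, `CC[C@H:9](C)[C:12](=[O:7])[N:13]1[CH2:10]Cn2cc(-c3ccccc3)nc2[C@H:11]1[CH2:8]C(C)C`. Its carbonyl carbon C12 carries C9, a branched carbon holding a methyl and an ethyl group. Its nitrogen N13 sits in a six-membered ring fused to an imidazole, with the methylene C10 on one flank and C11 on the other. C11 carries a hydrogen, an imidazole carbon and the isobutyl group that begins at C8.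

Each shows a rotation about the carbon-nitrogen bond of a tertiary amide. Each carbonyl carbon holds one oxygen and one carbon, and each nitrogen sits in a six-membered ring. The difference lies in the branching: compound P has none on the atoms bonded to the axis, and compound Q has it at C9 and at C11. Both geometries and energies come from a neural network potential named OrbMol v2.

We begin with the first drawing and follow the atoms around the axis. The side of O3 of compound P is held by C5 in the starting form and by C6 in the final form. C2-N4 of compound P goes from 1.37 Å in the starting form to 1.44 Å at the top of the barrier and to 1.36 Å in the final form, and the group joined through C1-C2 of compound P turns as well. Counting starts at the starting form, in gas-phase electronic energy. On the board we enter a climb of 22.1 kcal/mol to the saddle point for compound P. Each barrier comes from one starting conformer only. Counted from the start, the final form of compound P is 5.0 kcal/mol higher.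

We turn to the second drawing. In the starting form C11 of compound Q stands on the side of O7, and in the final form C10 does. At the top of the barrier C12-N13 of compound Q comes to 1.45 Å; it is 1.37 Å in the starting form and 1.37 Å in the final form. A turn about C9-C12 of compound Q comes with the motion, and the group joined through C11-C8 of compound Q turns as well. Beside these distances we enter a saddle point 16.8 kcal/mol above the start for compound Q. The second minimum of compound Q sits 3.5 kcal/mol above the first. Each molecule has a single located saddle point here, and others may exist. We also note where these energies come from. The potential imitates ωB97M-V/def2-TZVPD. Which compound needs the greater climb? Compound P has the higher barrier, 5.3 kcal/mol above that of compound Q. Away from the axis, compound P carries a chlorophenyl group and a lactam ring, and compound Q carries a phenyl group on its imidazole. These are different molecules, so a gap in barrier need not come from the axis alone.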